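Let us start with what you can read off the drawing. In `c1n[cH:1][n:4][n:8][cH:2]1` you have a six-membered ring with three nitrogens. C1 and C2 each carry one hydrogen. C1 stands next to N4 and to an unlabelled ring nitrogen, while C2 stands next to N8 and to an unlabelled ring carbon. N4 and N8 are bonded to each other. In `COB(OC)[C:7]#[CH:6]`, C7 carries a boron with two methoxy groups and C6 carries one hydrogen.

Here is the whole step as drawn: `c1n[cH:1][n:4][n:8][cH:2]1.COB(OC)[C:7]#[CH:6]>>COB(OC)[c:7]1[cH:1]nc[cH:2][cH:6]1.[N:8]#[N:4]`. What changes? Two bonds form, C2-C6 and C1-C7, and two break, C2-N8 and N4-C1. N8 and N4 leave as dinitrogen, and you are left with a new six-membered ring bearing the boron group on C7.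

As drawn, from left to right, this step is a Diels-Alder reaction of a triazine or pyridazine with an alkyne in which dinitrogen leaves in the same kinetic step. From the saddle point the path followed at this level leads down to the aromatic ring and dinitrogen and passes the bicyclic adduct's geometry without stopping at a minimum.

Where does the geometry come from? The saddle point and the minima on both sides were optimised at B3LYP-D3(BJ)/def2-SVP, and every other level is a single point on those structures. That leaves you three open questions. How high is the barrier at each level? What is the reaction energy at each level? By how much does each level differ from the geometry's own? One convention comes before any number: energies are given in electronic energy at B3LYP-D3(BJ)/def2-SVP in the gas phase, unless something else is named, and a barrier is counted from the separated molecules.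

So, how high is the barrier? One set of structures, the saddle point and the minima on both sides as optimised at B3LYP-D3(BJ)/def2-SVP, gives a barrier in electronic energy above the separated molecules in the gas phase of 16.5 kcal/mol at B3LYP-D3(BJ)/def2-SVP, 24.7 kcal/mol at B3LYP/6-31G(d), 17.8 kcal/mol at M06-2X/6-31G(d), 13.1 kcal/mol at PBE0-D3(BJ)/def2-SVP, 19.8 kcal/mol at ωB97X-D/def2-SVP and 23.2 kcal/mol at ωB97X-D/def2-TZVP.

Now for the two ends of the step. The calculation gives a reaction energy in electronic energy between the separate, relaxed molecules of the two sides at B3LYP-D3(BJ)/def2-SVP in the gas phase that comes to -93.4 kcal/mol. Next in the row stands a reaction energy in electronic energy between the separate, relaxed molecules of the two sides at B3LYP/6-31G(d)//B3LYP-D3(BJ)/def2-SVP in the gas phase that comes to -89.5 kcal/mol. Then comes a reaction energy in electronic energy between the separate, relaxed molecules of the two sides at M06-2X/6-31G(d)//B3LYP-D3(BJ)/def2-SVP in the gas phase that comes to -95.2 kcal/mol. The row continues with a reaction energy in electronic energy between the separate, relaxed molecules of the two sides at PBE0-D3(BJ)/def2-SVP//B3LYP-D3(BJ)/def2-SVP in the gas phase that comes to -95.4 kcal/mol. Its fifth entry is a reaction energy in electronic energy between the separate, relaxed molecules of the two sides at ωB97X-D/def2-SVP//B3LYP-D3(BJ)/def2-SVP in the gas phase that comes to -95.7 kcal/mol. It closes with a reaction energy in electronic energy between the separate, relaxed molecules of the two sides at ωB97X-D/def2-TZVP//B3LYP-D3(BJ)/def2-SVP in the gas phase that comes to -94.5 kcal/mol.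

Now set each level beside the geometry's own, in the same order, and return to the barrier. Start at the head of the row: going from B3LYP-D3(BJ)/def2-SVP to B3LYP/6-31G(d)//B3LYP-D3(BJ)/def2-SVP, in electronic energy in the gas phase, raises the barrier, counted from the separated molecules, by 8.2 kcal/mol. Second, going from B3LYP-D3(BJ)/def2-SVP to M06-2X/6-31G(d)//B3LYP-D3(BJ)/def2-SVP, in electronic energy in the gas phase, raises the barrier, counted from the separated molecules, by 1.3 kcal/mol. Third, going from B3LYP-D3(BJ)/def2-SVP to PBE0-D3(BJ)/def2-SVP//B3LYP-D3(BJ)/def2-SVP, in electronic energy in the gas phase, lowers the barrier, counted from the separated molecules, by 3.4 kcal/mol. Fourth, going from B3LYP-D3(BJ)/def2-SVP to ωB97X-D/def2-SVP//B3LYP-D3(BJ)/def2-SVP, in electronic energy in the gas phase, raises the barrier, counted from the separated molecules, by 3.3 kcal/mol. And at the end of the row, going from B3LYP-D3(BJ)/def2-SVP to ωB97X-D/def2-TZVP//B3LYP-D3(BJ)/def2-SVP, in electronic energy in the gas phase, raises the barrier, counted from the separated molecules, by 6.7 kcal/mol.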